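`COC(OC)[C:2]1=[C:9](OC)[CH2:7][S:8](=O)(=O)[CH2:4]1>>COC(OC)[C:2]([C:9](OC)=[CH2:7])=[CH2:4].O=[S:8]=O`

`CO[C:9]1=[C:2](F)[CH2:4][S:8](=O)(=O)[CH2:7]1>>CO[C:9]([C:2](F)=[CH2:4])=[CH2:7].O=[S:8]=O`

The pair shown is made of two reactions of a single class: from left to right as drawn, a cheletropic loss of sulfur dioxide from a 3-sulfolene to a diene each time.

The dimethoxymethyl member and the fluoro member differ at one place, C2: the dimethoxymethyl member has a dimethoxymethyl group there, a carbon bearing two methoxy groups, and the fluoro member has a fluorine atom. On the left-hand side of each reaction stands one molecule, a five-membered ring of S8, C4, C2, C9 and C7, with two oxygens on S8, a double bond between C2 and C9, and a methoxy group on C9. On the right-hand side stand two molecules: sulfur dioxide, which is S8 with its two oxygens, and an open-chain diene. In both members C4-S8 and C7-S8 break. C4-C2 rises to a double bond, C9-C7 rises to a double bond, and C2-C9 drops to a single bond. The changed group sits on C2 on each side, an atom whose bonds to C4 and C9 change. On the left-hand side C2 is next to C4, the ring carbon bonded to S8. On the right-hand side C2 is an inner carbon of the diene, with C4 as a methylene end.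

At neither level is a structure relaxed again: reactants and products stand as optimised at B3LYP-D3(BJ)/def2-SVP; two reaction energies within 1.0 kcal/mol of each other are too close to call; otherwise the more negative one is named as the lower; a reaction energy is, for both members, the difference between the separate, relaxed molecules of the two sides, left-hand side subtracted from right-hand side; the reaction energies compared are electronic ones, for the gas phase.

The dimethoxymethyl member's reaction energy at B3LYP-D3(BJ)/def2-SVP amounts to 8.3 kcal/mol, the fluoro member's to -0.6 kcal/mol: the fluoro member is lower in reaction energy by 8.9 kcal/mol.

At B3LYP-D3(BJ)/def2-TZVP the reaction energy of the dimethoxymethyl member is 12.9 kcal/mol and that of the fluoro member 5.6 kcal/mol; the fluoro member's reaction energy is the lower of the two, by 7.3 kcal/mol.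

On paper, the fluoro member's reaction forwards and the dimethoxymethyl member's backwards add up to an exchange, whose energy is the fluoro member's reaction energy less the dimethoxymethyl member's.

As the level changes, the dimethoxymethyl member's reaction energy shifts by +4.6 kcal/mol, the fluoro member's by +6.2 kcal/mol; with its sign, the difference is -8.9 kcal/mol before and -7.3 kcal/mol after the change, 1.6 kcal/mol apart.

In this class, where 397 pairs of 293 reactions are counted, the median shift of a reaction energy is 4.3 kcal/mol in size, the median change of a difference 0.5 kcal/mol; eight in ten differences change by 1.1 kcal/mol or less; a lower member is named at B3LYP-D3(BJ)/def2-SVP in 300 pairs; at B3LYP-D3(BJ)/def2-TZVP that member stays lower in 274, gives way in none, and the call is too close in 26; that count includes this pair.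

For one more pair from the class, the difference at B3LYP-D3(BJ)/def2-SVP is kept as the estimate at B3LYP-D3(BJ)/def2-TZVP, with 1.1 kcal/mol either way covering eight cases out of ten; in 274 of the 300 ranked pairs the lower member stays the same; single reaction energies are shifted at least twice as much, 4.3 kcal/mol against 0.5 kcal/mol in the median; the 1.1 kcal/mol reflects how the differences scatter, not how accurate either level is.

For this pair the rule is off by 1.6 kcal/mol, a miss outside the 1.1 kcal/mol that covers eight pairs in ten; at B3LYP-D3(BJ)/def2-SVP as at B3LYP-D3(BJ)/def2-TZVP, the lower reaction energy belongs to the fluoro member.

How often such an estimate holds was counted on some computed cases of the class; for further cases it may hold less often.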